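Reading the groups off `C[C@H:8]1[CH:3]=[C:5](C2CCCC2)[CH2:9][S:6]1(=O)=O>>C/[CH:8]=[CH:3]/[C:5](C1CCCC1)=[CH2:9].O=[S:6]=O`: on the left, C8 carries a methyl group and one hydrogen and is a stereocentre as drawn, C9 is a methylene with two hydrogens, and S6, bonded to both of them, carries two oxygens. C3 carries one hydrogen, C5 carries the cyclopentyl group, and these two share the ring's one carbon-carbon double bond. The step drawn here, read from left to right, is a cheletropic loss of sulfur dioxide from a 3-sulfolene to a diene.

The starting material is a single ring of five atoms, read round as C8, C3, C5, C9 and S6, with the cyclopentyl and methyl groups outside it. C8 is joined to C3 and C9 to C5, so the sulfur bridges the two ends of a four-carbon unit. Those two ends are unlike as drawn: C8 is the substituted one, C9 the unsubstituted one. Two bonds break, C8-S6 and C9-S6, and S6 leaves with its two oxygens as a small neutral molecule. Among the carbons, C8-C3 rises to a double bond, C5-C9 rises to a double bond, and C3-C5 drops to a single bond. What is new in the organic product is an open chain with two double bonds: C8 now bears the methyl group and one hydrogen, trans across C8-C3 to C5 as drawn, and its stereocentre is gone, while C9 is a terminal methylene on C5, which keeps the cyclopentyl group.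

Geometries from B3LYP-D3(BJ)/def2-SVP; on them electronic energies in the gas phase, barriers from the reactant at its lowest located minimum. +14.6 kcal/mol: by so much this step's barrier moves from B3LYP-D3(BJ)/def2-SVP, 18.7 kcal/mol, to ωB97M-V/def2-TZVP, 33.3 kcal/mol. Of its class 477 steps are computed alike: for them that move has a median of +14.2 kcal/mol, and eight of ten lie between +13.2 kcal/mol and +15.4 kcal/mol: this step lies inside that span. The barrier at B3LYP-D3(BJ)/def2-SVP with the class's median added came within 1.2 kcal/mol of the barrier at ωB97M-V/def2-TZVP in eight of ten or more of these steps: allow for as much on a next step of the class. This step's own sum, 32.9 kcal/mol, misses its barrier at ωB97M-V/def2-TZVP by 0.4 kcal/mol: within the allowance.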